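In `C[C:9]#[N+:3][CH2-:5]`, C9 carries a methyl group and stands in a triple bond to N3, the atom with the formal positive charge. N3 also holds C5, a methylene end with the formal negative charge. In `CCC[C:2](C)=[CH2:8]`, C2 carries a methyl group and a propyl chain and stands in a double bond to C8, a methylene end. C2 therefore has no hydrogen, and C8 has two.

Written as one line, the step is `C[C:9]#[N+:3][CH2-:5].CCC[C:2](C)=[CH2:8]>>CCC[C@@:2]1(C)[CH2:5][N:3]=[C:9](C)[CH2:8]1`. As drawn, from left to right, this step is a 1,3-dipolar cycloaddition of a nitrile ylide to an alkene.

Two bonds form. C9-C8 forms between the carbon that carries the methyl group on the nitrile ylide and the methylene end of the alkene. C5-C2 forms between the methylene end of the nitrile ylide and the alkene carbon that carries the methyl group and the propyl chain. C8-C2 drops to a single bond. The product `CCC[C@@]1(C)CN=C(C)C1` has a five-membered ring of four carbons and one nitrogen, with a carbon-nitrogen double bond inside the ring.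

Open are the place of the transition state on the path and the order in which the two new bonds change. The level is B3LYP-D3(BJ)/def2-SVP in the gas phase, the energies are given in electronic energy and a barrier is counted from the complex of the two partners, unless something else is named. The bond orders are of Wiberg's kind, in the IAO basis. The atoms to watch are C9 with C8 and C5 with C2. In the calculation, 1% of the way along the stretch of the path in which the bonds change, the electronic energy at B3LYP-D3(BJ)/def2-SVP in the gas phase lies 6.1 kcal/mol above the complex of the two partners; C9-C8 measures 2.75 Å (bond order 0.06), C5-C2 measures 3.00 Å (0.05).

Where does the transition state lie? The transition state lies at 39% of the stretch of the path in which the bonds change. The climb to it comes out as a 10.8 kcal/mol barrier above the complex of the two partners, in electronic energy at B3LYP-D3(BJ)/def2-SVP in the gas phase. Beside that stands a 12.9 kcal/mol barrier above the complex of the two partners, in electronic energy at ωB97M-V/def2-TZVP//B3LYP-D3(BJ)/def2-SVP in the gas phase.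

How much of their change have the two new bonds made at that saddle point? The two forming bonds have made 24% of their change in bond order at the transition state, on average: by that measure (under 40% early, over 60% late) it is early; where it lies on the way, in per cent of the stretch, is another measure.

Which of C9-C8 and C5-C2 has come further at the transition state? C9-C8 and C5-C2 are about equally far along at the transition state.

And along the whole stretch, do C5-C2 and C9-C8 change together or one after the other? Along the path C5-C2 and C9-C8 change together. Along the path the bonds change in one stage. Computed along the path, C9-C8 has made half of its change by 57% of the stretch of the path in which the bonds change, and C5-C2 has made half of its change by 57% of that stretch.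

Now the same two pairs of atoms, C9 with C8 and C5 with C2, beyond the transition state. On the calculated path, 97% of the way along the stretch of the path in which the bonds change, the electronic energy at B3LYP-D3(BJ)/def2-SVP in the gas phase lies 44.0 kcal/mol below the complex of the two partners; C9-C8 measures 1.73 Å (bond order 0.93), C5-C2 measures 1.72 Å (0.91).

From the point at 97% of that stretch the energy has 21.5 kcal/mol yet to fall to the minimum at the product end of the path. The calculation gives a reaction energy of -65.5 kcal/mol between the minima at the two ends of the path, in electronic energy at B3LYP-D3(BJ)/def2-SVP in the gas phase. With the geometries unchanged, a better level, ωB97M-V/def2-TZVP, gives this step a reaction energy of -73.6 kcal/mol.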